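Question: how does the fragmentation `C[C:1](N)([NH2:3])[CH2:7][CH:6]=[CH2:8]>>[H]/[N:3]=[C:1](\C)N.[CH3:8][CH:6]=[CH2:7]` run along its path, where does its transition state lie, and how high is its barrier?

Start from the structure as drawn. In `C[C:1](N)([NH2:3])[CH2:7][CH:6]=[CH2:8]` the carbon C1 carries four groups: a methyl group, an amino group that takes no part, the amino nitrogen N3 with its hydrogen H3, and the methylene carbon C7. C7 is joined to C6, and C6 is doubly bonded to the terminal methylene C8. The products are `[H]/[N:3]=[C:1](\C)N` and `[CH3:8][CH:6]=[CH2:7]`. Comparing the two sides gives the bookkeeping. C8-H3 forms. N3-H3 breaks. C1-C7 breaks. C1-N3 rises to a double bond. The allyl double bond moves along the chain: C6-C7 rises to a double bond and C8-C6 drops to a single bond. The reacting atoms N3, H3, C8, C6, C7 and C1 form a ring of six atoms at the transition state.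

What would one expect from these structures alone? The forecaster pictured a cyclic reorganisation with no intermediate, in which the bonds would shift in a single sweep though unevenly. The forecaster reasoned that both nitrogens on C1 would stabilise that carbon as the allyl group departs, and that the departing fragment would become negatively polarised at C8. It reasoned that C8 would then pull H3 off N3, so the carbon-carbon cleavage should come before the hydrogen transfer. The forecaster judged that both events would be partly done at the saddle point, so the transition state should sit midway. The forecaster thought that the stabilised product should bring the barrier below that of a plain hydrocarbon analogue.

Two conventions come before the numbers. On energies, unless something else is named, an energy here is an electronic energy at B3LYP-D3(BJ)/def2-SVP in the gas phase, and a barrier is counted from the minimum at the reactant end of the path. On the electronic descriptors, the charges are IAO charges and the bond orders are of Wiberg's kind, in the IAO basis.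

Now follow the path from the reactant end, looking at the carbon-carbon bond and at both bonds to H3. The calculation gives that at 24% of the stretch of the path in which the bonds change the electronic energy at B3LYP-D3(BJ)/def2-SVP in the gas phase is 22.5 kcal/mol above the minimum at the reactant end of the path, with C8-H3 at 2.09 Å (bond order 0.04), N3-H3 at 1.03 Å (0.87), C1-C7 at 2.05 Å (0.64). How the two bonds to H3 relate is the next thing to ask: along the path N3-H3 and C8-H3 change together. On the sequence of cleavage and transfer: the blind forecast that C1-C7 would change before N3-H3 along the path holds: along the path C1-C7 changes before N3-H3. On the number of stages: the forecast that the path would run in one stage holds: along the path the bonds change in one stage.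

Where is the top of the path? The calculation gives that the transition state lies at 65% of the stretch of the path in which the bonds change. On its position: the blind forecast that the transition state would be central holds: judged by how far the bond changes have come, the transition state is central.

At the product end the thing to look at is where H3 now stands and how distant C7 is from C1. There the calculation gives that at 99% of the stretch of the path in which the bonds change the electronic energy at B3LYP-D3(BJ)/def2-SVP in the gas phase is 8.5 kcal/mol above the minimum at the reactant end of the path, with C8-H3 at 1.11 Å (bond order 0.85), N3-H3 at 1.84 Å (0.08), C1-C7 at 2.77 Å (0.01).

How high is the climb? The path's own top corresponds to a 33.1 kcal/mol barrier in electronic energy above the minimum at the reactant end of the path at B3LYP-D3(BJ)/def2-SVP in the gas phase. A single-point energy on the same geometries gives a 44.1 kcal/mol barrier in electronic energy above the minimum at the reactant end of the path at ωB97M-V/def2-TZVP//B3LYP-D3(BJ)/def2-SVP in the gas phase. On the height: the blind forecast of 36.0 kcal/mol for the barrier in electronic energy above the minimum at the reactant end of the path at B3LYP-D3(BJ)/def2-SVP in the gas phase came out 2.9 kcal/mol too high.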